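`C/[N:3]=[N:7]/[N:8](N)[CH2:1]O`

One change between the two: a hydrogen on C1 is swapped for a hydroxy group. The hydroxy member is `C/[N:3]=[N:7]/[N:8](N)[CH2:1]O`, the hydrogen member is `C/[N:3]=[N:7]/[N:8](N)[CH3:1]`. Everything apart from that group is identical.

Where does the group sit? Directly on C1, the carbon that changes partners. In the reactant C1 is bonded to N8. In the product it is bonded to N3. Two bonds are at stake: C1-N8 breaks and C1-N3 forms. N7 stands between N8 and N3, and the reacting atoms C1, N8, N7 and N3 make a ring of four at the saddle point. The drawn double bond sits between N3 and N7 in the reactant and between N7 and N8 in the product. Whole reaction for the hydroxy member, for reference: `C/[N:3]=[N:7]/[N:8](N)[CH2:1]O>>C[N:3](/[N:7]=[N:8]\N)[CH2:1]O`.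

Questions to keep open. What does a hydroxy group on the migrating carbon do to the barrier? How far has each of the two bonds at C1 changed at the saddle point in each member? Do they change evenly? Where does each step finish in energy?

Conventions for my later self: barriers are counted from the reactant as the data set optimised it on its own; unless something else is named they are given in electronic energy, in the gas phase, at B3LYP-D3/TZVP. The energies are the RGD1 data set's own, at B3LYP-D3/TZVP; the set assigned each saddle point to its reaction with a trained classifier and reports no path followed from any of them at a DFT level; bond orders and charges are ours, at B3LYP-D3(BJ)/def2-SVP on the data set's geometries.

Barrier: the calculation gives that going from the hydrogen member to the hydroxy member lowers the barrier in electronic energy at B3LYP-D3/TZVP in the gas phase (above the reactant as the data set optimised it on its own) by 4.3 kcal/mol, from 61.3 kcal/mol to 57.0 kcal/mol.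

Now the two saddle points, one bond at a time. A note on wording: by bond order is meant the Wiberg bond order in the IAO basis, at B3LYP-D3(BJ)/def2-SVP on the data set's geometries.

The group stands on C1, and C1 is held by N8 in the reactant. The bond to ask about is C1-N8. The calculation gives that the share of its change in bond order that C1-N8 has made at the transition state of the hydroxy member, 68%, is larger than that at the transition state of the hydrogen member, 61%.

Then the new bond, C1-N3. Here the calculation gives that the share of its change in bond order that C1-N3 has made at the transition state of the hydrogen member, 42%, is larger than that at the transition state of the hydroxy member, 33%.

Within each member, which of the two bonds is further along? For one, at the transition state of the hydroxy member, C1-N3 is less advanced than C1-N8. For the other, at the transition state of the hydrogen member, C1-N3 is less advanced than C1-N8.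

How evenly do the two bonds change? On that measure the calculation gives that the synchronicity at the transition state of the hydrogen member, 0.82, is larger than that at the transition state of the hydroxy member, 0.65.

What about the average over both bonds? The calculation finds that the mean share of their change in bond order that the two forming and breaking bonds have made at the transition state of the hydrogen member, 51%, and that at the transition state of the hydroxy member, 50%, are about the same. On position, the transition state is central in both members.

What remains is the energy of the product side. The calculation gives that the reaction energy in electronic energy at B3LYP-D3/TZVP in the gas phase (between the molecules of the two sides, each as the data set optimised it on its own) for the hydrogen member, -4.6 kcal/mol, and that for the hydroxy member, -5.5 kcal/mol, are about the same.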